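Question: how high is the barrier of the cycloaddition `C[C:9](=[CH2:6])/[CH:5]=[CH:3]/C.O=C[CH:2]=[CH2:1]>>C[C:9]1=[CH:5][C@@H:3](C)[CH2:1][C@@H:2](C=O)[CH2:6]1`, and what does that figure depend on?

Read the drawn structures. The diene `[CH2:6]=[C:9](C)/[CH:5]=[CH:3]/C` carries a methyl group on the inner carbon C9 and another on the end carbon C3, while its other end, C6, is a plain methylene. In the enal `[CH2:1]=[CH:2]C=O` the aldehyde group sits on C2, and C1 is a methylene end. C6-C2 forms and C3-C1 forms, and C9-C5 rises to a double bond, while C6-C9, C5-C3 and C1-C2 drop to single bonds. The product is a cyclohexene. At the transition state the reacting atoms make a ring of six, endo, with the enal s-cis.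

The forecaster reasoned that the methyl groups push the diene's filled frontier orbital up and that the aldehyde group pulls the enal's empty one down. It reasoned that such a pair is well suited, so the climb should stay moderate for an uncatalysed thermal addition. For the reaction energy the forecaster argued that two pi bonds are exchanged for two sigma bonds, and it expected the trisubstituted alkene of the product to add some stability.

A convention comes before any energy: barriers are counted from the separated molecules; unless something else is named they are given in electronic energy, in the gas phase, at ωB97M-V/def2-TZVP//B3LYP-D3(BJ)/def2-SVP. For this saddle point the calculation finds a barrier of 16.8 kcal/mol in electronic energy above the separated molecules at ωB97M-V/def2-TZVP//B3LYP-D3(BJ)/def2-SVP in the gas phase. On the height of the climb, the blind forecast of 18.0 kcal/mol for the barrier in electronic energy above the separated molecules at ωB97M-V/def2-TZVP//B3LYP-D3(BJ)/def2-SVP in the gas phase was 1.2 kcal/mol too high, which counts as a hit. The blind forecast of -36.0 kcal/mol for the reaction energy in electronic energy between the separate, relaxed molecules of the two sides at ωB97M-V/def2-TZVP//B3LYP-D3(BJ)/def2-SVP in the gas phase was 8.6 kcal/mol too high.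

Now the kind of energy. Zero-point energy is the vibrational energy that a molecule keeps even in its lowest state. With it included, the same saddle point has a barrier of 18.8 kcal/mol in electronic energy with zero-point energy above the separated molecules at ωB97M-V/def2-TZVP//B3LYP-D3(BJ)/def2-SVP in the gas phase. The enthalpy version is a barrier of 17.9 kcal/mol in enthalpy above the separated molecules at ωB97M-V/def2-TZVP//B3LYP-D3(BJ)/def2-SVP in the gas phase. Next comes a barrier of 31.9 kcal/mol in free energy (harmonic, 1 atm) above the separated molecules at ωB97M-V/def2-TZVP//B3LYP-D3(BJ)/def2-SVP in the gas phase. Treating the low modes differently yields a barrier of 32.3 kcal/mol in free energy (low modes after Grimme, 1 atm) above the separated molecules at ωB97M-V/def2-TZVP//B3LYP-D3(BJ)/def2-SVP in the gas phase. Changing the standard state leaves a barrier of 30.0 kcal/mol in free energy (harmonic, 1 M) above the separated molecules at ωB97M-V/def2-TZVP//B3LYP-D3(BJ)/def2-SVP in the gas phase.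

Then the level of theory: keeping the structures of the saddle point and of the minima on both sides as B3LYP-D3(BJ)/def2-SVP gave them, the barrier in electronic energy above the separated molecules in the gas phase is 9.4 kcal/mol at B3LYP-D3(BJ)/def2-SVP, 14.0 kcal/mol at B3LYP-D3(BJ)/def2-TZVP, 7.5 kcal/mol at PBE0-D3(BJ)/def2-SVP and 16.8 kcal/mol at ωB97M-V/def2-TZVP. Against the geometry's own level, in electronic energy in the gas phase, the change from B3LYP-D3(BJ)/def2-SVP to B3LYP-D3(BJ)/def2-TZVP//B3LYP-D3(BJ)/def2-SVP raises the barrier, counted from the separated molecules, by 4.5 kcal/mol. Likewise, in electronic energy in the gas phase, the change from B3LYP-D3(BJ)/def2-SVP to PBE0-D3(BJ)/def2-SVP//B3LYP-D3(BJ)/def2-SVP lowers the barrier, counted from the separated molecules, by 1.9 kcal/mol.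

The medium remains. Going from the gas phase to a conductor-like polarizable continuum model of toluene at B3LYP-D3(BJ)/def2-SVP, in electronic energy, moves the barrier, counted from the separated molecules, by 0.3 kcal/mol, which counts as about the same. Going from the gas phase to a conductor-like polarizable continuum model of acetonitrile at B3LYP-D3(BJ)/def2-SVP, in electronic energy, moves the barrier, counted from the separated molecules, by 0.5 kcal/mol, which counts as about the same.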